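The bonds to be made and broken in `COc1cccc([CH2:5][CH2:7][Se@:8](C)=[O:2])c1>>COc1cccc([CH:5]=[CH2:7])c1.C[Se:8][OH:2]` are H5-O2, which forms, and H5-C5 and C7-Se8, which break. The step drawn here, read from left to right, is a selenoxide syn elimination. The reactant is a single molecule built on a benzene ring with two substituents meta to each other: a methoxy group and a two-carbon chain. C5, the chain carbon attached to the ring, is a methylene group that carries H5 and is bonded to C7. C7, also a methylene group, is bonded to Se8. Se8 is drawn as a stereocentre and bears three groups: C7, a methyl group and O2, the oxygen of the selenoxide, drawn with a double bond to selenium. The atoms that react make up the connected chain H5, C5, C7, Se8, O2. One product is an alkene: C5-C7 rises to a double bond, C5 bears the ring and one hydrogen, and C7 is a terminal methylene end. The other product is a small selenium compound: Se8 bears the methyl group and O2, the selenium-oxygen bond is drawn single, and O2 bears the former H5 as a new hydroxyl group. Both barriers start from the reactant at its lowest located minimum; B3LYP-D3(BJ)/def2-SVP is the level of geometries, harmonic frequencies and energies alike; the gas is ideal, 1 atm, 298.15 K; in this class one molecule passes through the saddle point. From electronic to Gibbs free energy a barrier adds three changes: zero-point energy, thermal enthalpy, and entropy times minus the temperature. This step's barrier goes from 20.3 kcal/mol in electronic energy to 16.1 kcal/mol in free energy: by -4.2 kcal/mol. Taken alone the entropy term amounts to -0.4 kcal/mol; with one molecule, translation is kept and rotation nearly so, and what changes is vibration. Four in five corrections among 158 counted steps of this class fall between -4.4 kcal/mol and -2.9 kcal/mol; the median is -3.6 kcal/mol; the step told here lies inside that range. For a further step of the class: its electronic barrier less 3.6 kcal/mol, margin 0.8 kcal/mol: enough in at least four of five counted steps. Here: 20.3 kcal/mol less 3.6 kcal/mol leaves 16.7 kcal/mol, against 16.1 kcal/mol computed: 0.6 kcal/mol apart, inside the margin.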